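`O[c:7]1[n:1][c:5]([CH3:6])[cH:3][nH:4]1>>O[C+:7]([N:1]=[C:5]=[CH:3][CH3:6])[NH-:4]` Of the bonds that form or break in this drawing, has the ring bond between the unsubstituted ring carbon and the neighbouring ring nitrogen that bears hydrogen come furthest at the transition state?

The reactant `O[c:7]1[n:1][c:5]([CH3:6])[cH:3][nH:4]1` is drawn as a five-membered ring of three carbons and two nitrogens that bears a hydroxyl group and a methyl group; the product `O[C+:7]([N:1]=[C:5]=[CH:3][CH3:6])[NH-:4]` is an open chain with cumulated double bonds. C6-C3 forms, while C6-C5 and C3-N4 break.

Reactant end of the path, transition state, product end: in that order, the Wiberg orders (IAO basis, at B3LYP-D3(BJ)/def2-SVP) of the bonds that change: C6-C3 0.00, 0.43, 1.02; C6-C5 1.04, 0.62, 0.02; C3-N4 1.14, 0.04, 0.00; C5-N1 1.22, 1.62, 1.94; C7-N1 1.52, 1.05, 1.00; N4-C7 1.21, 1.78, 1.83. C3-N4 is the ring bond between the unsubstituted ring carbon and the nitrogen that bears hydrogen, and C6-C5 joins the methyl carbon to the ring; among the bonds that form or break the one furthest along at the transition state is C3-N4, which breaks, at 97% of its change in bond order; the one least far along is C6-C5, which breaks, at 40%.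

In e, and once more in the order reactant end of the path, transition state, product end, the labelled atoms bear these IAO charges, at B3LYP-D3(BJ)/def2-SVP: C6 -0.39, -0.34, -0.37; C5 0.08, 0.25, 0.24; N1 -0.41, -0.41, -0.30; C7 0.39, 0.44, 0.43; N4 -0.26, -0.54, -0.50; C3 -0.16, -0.23, -0.25. N4 is the ring nitrogen that bears hydrogen, drawn in the product as an anionic terminus next to the hydroxyl-bearing carbon C7, and the largest shift toward negative charge among the labelled atoms on the way to the transition state is N4's: 0.28 e. C5 is the ring carbon from which the methyl group departs, the central carbon of the cumulated unit in the product, with N1 beside it; for this atom the calculation finds that the largest shift toward positive charge among the labelled atoms on the way to the transition state is C5's: 0.17 e. Summed without regard to sign, the charge on the labelled atoms is larger at the transition state than at either end of the path. Added up over the changing bonds that end at one atom, the Wiberg orders at the reactant end of the path, at the transition state and at the product end come to: N4 (C3-N4 and N4-C7): 2.35, 1.82, 1.83, at the transition state neither lowest nor highest by as much as 0.10; C5 (C6-C5 and C5-N1): 2.26, 2.24, 1.96, at the transition state neither lowest nor highest by as much as 0.10.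

For the migration of the methyl carbon C6 joined with the opening of the ring, the computed path has a barrier in electronic energy above the minimum at the reactant end of the path at ωB97M-V/def2-TZVP//B3LYP-D3(BJ)/def2-SVP in the gas phase that comes to 97.8 kcal/mol.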